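`CO[B:3](OC)[CH2:5][C:4]#[C:6]C.C[CH:7]=[O:1]`

On the left of the drawing, B3 carries two methoxy groups and the methylene carbon C5, C5 is tied to the alkyne carbon C4, and the far alkyne carbon C6 bears a methyl group: `CO[B:3](OC)[CH2:5][C:4]#[C:6]C`. Its partner is acetaldehyde, `C[CH:7]=[O:1]`, whose carbonyl carbon C7 bears a methyl group and a hydrogen, with O1 as the carbonyl oxygen. On the right stands one molecule, `CO[B:3](OC)[O:1][C@H:7](C)[C:6](C)=[C:4]=[CH2:5]`.

As drawn, from left to right, this step is a propargylboration of an aldehyde, in which the far end of the triple bond takes the carbonyl carbon over a ring of six.

The boron reagent has one carbon-boron bond, C5-B3, and that bond breaks. B3-O1 is a new bond, which leaves B3 with three oxygens on the right-hand side. The other new bond is C6-C7, joining the alkyne end of the reagent to the carbonyl carbon of acetaldehyde. O1-C7 drops to a single bond. C7 now holds four different groups, and the product is drawn with one definite configuration at that carbon. In the carbon chain of the reagent, C4-C5 rises to a double bond, while C6-C4, drawn triple on the left, is drawn double on the right. C4 stands at the centre of the resulting allene, with C5 as its methylene end.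

In this class two molecules become one; the two reaction energies told here are taken between the separate, relaxed molecules of the two sides, as the product side's energy less the reactant side's; a single level serves throughout, B3LYP-D3(BJ)/def2-SVP in the gas phase, for geometries and harmonic frequencies too. This step's reaction energy is -44.5 kcal/mol in electronic energy and -41.0 kcal/mol with zero-point energy: a correction of +3.5 kcal/mol. Every vibration keeps some energy even at absolute zero, its zero-point energy; one molecule made from two has more vibrations than the two had together. Leaving the class aside and counting all 22,029 computed steps in which two molecules become one, none larger than 28 non-hydrogen atoms, the correction has a median of +4.5 kcal/mol, and four in five lie between +3.4 kcal/mol and +5.6 kcal/mol; for a step whose class is not counted, that gives: electronic reaction energy plus 4.5 kcal/mol, margin 1.1 kcal/mol. That count is mostly of cycloadditions, though, and a whole class of any kind can lie outside its margin. Narrowed to this class (34 counted steps) the median correction is +3.6 kcal/mol and four in five fall between +3.1 kcal/mol and +4.2 kcal/mol; the step told here stands inside that range. To estimate the reaction energy with zero-point energy of a further step of this class, add 3.6 kcal/mol to its electronic reaction energy and allow 0.6 kcal/mol (how far that range reaches from its median); the margins told here describe the correction's spread, not the reaction energy's accuracy. The coarser rule, worked on this step, gives -40.0 kcal/mol where the calculation has -41.0 kcal/mol: 1.0 kcal/mol apart, inside the coarser rule's margin of 1.1 kcal/mol. Worked with the class's median, -44.5 kcal/mol plus 3.6 kcal/mol comes to -40.9 kcal/mol, 0.1 kcal/mol from the computed -41.0 kcal/mol, inside the class's margin of 0.6 kcal/mol; the nearer estimate is the class's.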